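Let us take our time over the drawing and begin with what stands on the reacting atoms. All four members share one molecule, `Cc1ccc(=O)oc1`, a six-membered ring that holds a ring oxygen and a carbonyl group. With labels on it we write `C[c:6]1[cH:7][cH:3]c(=O)o[cH:5]1`. C5 carries a hydrogen and is bonded to the ring oxygen. C3 carries a hydrogen and is bonded to the carbonyl carbon. C6 carries the methyl group and is bonded to C5, and C7, with its hydrogen, links C6 to C3. The second molecule has a carbon-carbon triple bond at its end; for the tert-butyl member we write it `CC(C)(C)[C:4]#[CH:8]`. C8 is the end that carries a hydrogen, and C4 is the end that carries the group that varies.

Now we draw the whole change for that member: `C[c:6]1[cH:7][cH:3]c(=O)o[cH:5]1.CC(C)(C)[C:4]#[CH:8]>>CC(C)(C)[C:4]1=[CH:8][C@@H:3]2C(=O)O[C@H:5]1[C:6](C)=[CH:7]2`. C3-C8 forms, and C5-C4 forms in the same step. C7-C6 rises to a double bond, C3-C7 drops to a single bond, C6-C5 drops to a single bond, and C4-C8 drops from a triple to a double bond. The carbonyl carbon and the ring oxygen stay in the product as a bridge between C3 and C5.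

What differs between the members sits directly on a reacting atom, on C4, and nowhere else. In the tert-butyl member, `[CH:8]#[C:4]C(C)(C)C`, C4 is bonded to a saturated carbon with three methyl groups on it. In the 4-nitrophenyl member, `[CH:8]#[C:4]c1ccc([N+](=O)[O-])cc1`, and the 2-pyridyl member, `[CH:8]#[C:4]c1ccccn1`, C4 is bonded to a carbon of a six-membered ring. The 4-nitrophenyl ring has its nitro group opposite that carbon, and the 2-pyridyl ring has its nitrogen right beside it. In the dimethoxyboryl member, `[CH:8]#[C:4]B(OC)OC`, C4 is bonded to boron, which carries two methoxy groups. We have three sorts of neighbour for C4, then: a saturated carbon, a ring carbon and a boron.

How high is the climb for each member, and what else changes from one member to the next? What follows is electronic energy at ωB97M-V/def2-TZVP on geometries from B3LYP-D3(BJ)/def2-SVP in the gas phase wherever nothing else is named, with each barrier counted from the separated molecules. In the calculation, in rising order of the barrier in electronic energy above the separated molecules at ωB97M-V/def2-TZVP//B3LYP-D3(BJ)/def2-SVP in the gas phase: the dimethoxyboryl member, 19.0 kcal/mol, and the 2-pyridyl member, 19.6 kcal/mol, about the same; the 4-nitrophenyl member, 22.6 kcal/mol; the tert-butyl member, 23.7 kcal/mol. The series spans a range of 4.7 kcal/mol between the lowest and the highest value of the barrier in electronic energy above the separated molecules at ωB97M-V/def2-TZVP//B3LYP-D3(BJ)/def2-SVP in the gas phase in the series.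

Now the reaction energies. For the whole change from the two molecules to the product, in rising order of the reaction energy in electronic energy between the separate, relaxed molecules of the two sides at ωB97M-V/def2-TZVP//B3LYP-D3(BJ)/def2-SVP in the gas phase: the 2-pyridyl member, -44.9 kcal/mol; the tert-butyl member, -41.2 kcal/mol, and the 4-nitrophenyl member, -41.0 kcal/mol, about the same; the dimethoxyboryl member, -37.0 kcal/mol. Does the reaction energy go along with the barrier here?
Among the four members, in two of the four pairs that differ in both, the lower barrier in electronic energy above the separated molecules at ωB97M-V/def2-TZVP//B3LYP-D3(BJ)/def2-SVP in the gas phase goes with the lower reaction energy between the separate, relaxed molecules of the two sides, in the other two with the higher: the two do not go one way together; in one further pair the barrier differs though the reaction energy does not.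
We go on to the transition state and look at the distances there. C3-C8 comes up on the board now. In the optimised structures, in rising order of the length of C3-C8 at the transition state: the dimethoxyboryl member, 2.08 Å, and the 4-nitrophenyl member, 2.09 Å, about the same; the tert-butyl member, 2.23 Å; the 2-pyridyl member, 2.28 Å. Does this distance go along with the barrier?
Among the four members, in two of the four pairs that differ in both, the lower barrier in electronic energy above the separated molecules at ωB97M-V/def2-TZVP//B3LYP-D3(BJ)/def2-SVP in the gas phase goes with the shorter C3-C8 distance at the transition state, in the other two with the longer: the two do not go one way together; in one further pair the barrier differs though that distance does not.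
C5-C4 is the other distance to read. In the same structures, in rising order of the length of C5-C4 at the transition state: the 2-pyridyl member, 2.20 Å; the tert-butyl member, 2.27 Å; the dimethoxyboryl member, 2.31 Å; the 4-nitrophenyl member, 2.35 Å. And does this distance go along with the barrier?
Among the four members, in three of the five pairs that differ in both, the lower barrier in electronic energy above the separated molecules at ωB97M-V/def2-TZVP//B3LYP-D3(BJ)/def2-SVP in the gas phase goes with the shorter C5-C4 distance at the transition state, in the other two with the longer: the two do not go one way together.
Next we ask about bond orders and charges. By bond order is meant the Wiberg bond order in the IAO basis, by charge the IAO charge, at B3LYP-D3(BJ)/def2-SVP.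

How far have the two forming bonds come when the system stands at the transition state? The transition state is early in all four members. On average the two forming bonds stand at 33% of their change in bond order at the transition state of the tert-butyl member, and on average the two forming bonds stand at 34% of their change in bond order at the transition state of the 4-nitrophenyl member. On average the two forming bonds stand at 37% of their change in bond order at the transition state of the dimethoxyboryl member, and on average the two forming bonds stand at 32% of their change in bond order at the transition state of the 2-pyridyl member.

How evenly do the two bonds change? In rising order of the synchronicity at the transition state: the 4-nitrophenyl member, 0.80, and the dimethoxyboryl member, 0.85, about the same; the 2-pyridyl member, 0.96, and the tert-butyl member, 0.99, about the same. Taking them bond by bond, C3-C8 and C5-C4 are about equally far along at the transition state of the tert-butyl member, and at the transition state of the 2-pyridyl member, C5-C4 and C3-C8 are about equally far along.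

Last we turn to the two carbons of the triple bond, one of which carries the group that varies, and ask what charge each has. At the end with the hydrogen, in rising order of the charge on C8 at the transition state: the tert-butyl member, -0.22 e; the 2-pyridyl member, -0.19 e, and the 4-nitrophenyl member, -0.19 e, and the dimethoxyboryl member, -0.18 e, about the same. At the end with the group, in rising order of the charge on C4 at the transition state: the dimethoxyboryl member, -0.16 e; the 2-pyridyl member, -0.06 e, and the tert-butyl member, -0.05 e, and the 4-nitrophenyl member, -0.04 e, about the same.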